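I start with the drawing: `C[C:3]1(C)[O:7][CH:1]=[C:6]1c1cccc(C#N)c1>>C[C:3](C)=[C:6](c1cccc(C#N)c1)[CH:1]=[O:7]`. C3 carries two methyl groups and is bonded to O7. C6 carries a phenyl ring with a cyano group in the meta position. C1 carries one hydrogen and is bonded to O7 and to C6. C3 and C6 are joined by a single bond in the reactant, and C1 and C6 by a double bond. C3 has no hydrogen on it, and C6 has none either. The reactant holds a four-membered ring with one oxygen in it. In the product the chain is open.

As drawn, from left to right, this step is a four-electron ring opening of a 2H-oxete.

Now the bonds, one at a time. O7-C3 breaks. O7-C1 rises to a double bond, which gives an aldehyde group at C1. C6-C3 rises to a double bond. C1-C6 drops to a single bond. In the product C3 carries the two methyl groups and C6, and C6 carries C1 and the phenyl ring. O7 ends with one bond partner, C1. The methyl groups stay on C3, the phenyl ring stays on C6, and the cyano group is drawn alike on both sides. That is my reading of the drawing, and I commit to it.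

Now I fix my terms. The setting, unless another is named: electronic energy, B3LYP-D3(BJ)/def2-SVP, the gas phase; a barrier is measured from the minimum at the reactant end of the path. The charges are IAO charges and the bond orders are of Wiberg's kind, in the IAO basis. Along the path the bonds change in one stage.

The bond I look at is O7-C3. Once 2% of the stretch of the path in which the bonds change lies behind, the electronic energy at B3LYP-D3(BJ)/def2-SVP in the gas phase has come to 9.9 kcal/mol above the minimum at the reactant end of the path; O7-C3 measures 1.61 Å (bond order 0.81).

By what point of the stretch has O7-C3 made half of its change? O7-C3 has made half of its change by 54% of the stretch of the path in which the bonds change.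

Where does the transition state lie? The transition state is reached at 61% of that stretch.

And how high is it? The calculation gives a 24.0 kcal/mol barrier at B3LYP-D3(BJ)/def2-SVP in the gas phase, in electronic energy, above the minimum at the reactant end of the path. Beside it stands a 27.8 kcal/mol barrier at ωB97M-V/def2-TZVP//B3LYP-D3(BJ)/def2-SVP in the gas phase, in electronic energy, above the minimum at the reactant end of the path.

Is this transition state early, central or late? Early or late is judged here by the bond order: the breaking bond has come 59% of its way at the transition state (early under 40%, late over 60%), which makes it central; the place on the way, in per cent of the stretch, is a second measure.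

I turn to O7-C3 once more, on the product side of the transition state. Once 77% of the stretch of the path in which the bonds change lies behind, the electronic energy at B3LYP-D3(BJ)/def2-SVP in the gas phase has come to 22.5 kcal/mol above the minimum at the reactant end of the path; O7-C3 measures 2.21 Å (bond order 0.24). At 77% of that stretch the path is not yet at its end: the energy there lies 41.0 kcal/mol above the minimum at the product end of the path. The step as drawn comes to a reaction energy of -18.5 kcal/mol at B3LYP-D3(BJ)/def2-SVP in the gas phase, in electronic energy, between the minima at the two ends of the path.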